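Here is the step on the board: `CC(=O)c1ccc[c:3](-[c:7]2[n:2][o:9][c:8](=O)[o:4]2)c1>>CC(=O)c1ccc[c:3]([N:2]=[C:7]=[O:4])c1.O=[C:8]=[O:9]`. Start with what sits on the reacting atoms as drawn. C3 is a carbon of an aryl ring, and C7 is its substituent. An acetyl group stands meta to C3 on that same ring, and none of the bonds that change touches it.

What is C7, then? It is a carbon of a five-membered ring. Walk round that ring and you meet C7, N2, O9, C8 and O4, and then C7 again. C7 has three neighbours on the left of the arrow: C3, N2 and O4. N2 carries no substituent of its own, so its two neighbours are C7 and O9. C8 is a carbonyl carbon, with an unlabelled oxygen outside the ring. N2-O9 is the one bond in the ring between two atoms that are both something other than carbon.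

What stands on the right of the arrow? The aryl ring now carries N2, N2 is doubly bonded to C7, and C7 is doubly bonded to O4: an isocyanate group. The other product is carbon dioxide, built from C8, O9 and the unlabelled oxygen.

So which bonds must change? The aryl group has to leave C7 and land on N2, its neighbour in the ring: C3-N2 forms and C3-C7 breaks. The ring opens at two places: N2-O9 breaks and C8-O4 breaks. What becomes of O4 and O9? O4 stays on C7, and C7-O4 rises to a double bond. O9 stays on C8, and O9-C8 rises to a double bond. The double bond between N2 and C7 stands on both sides of the arrow. Count them up: one bond forms, three break, and two rise to double bonds.

All of this passes through one saddle point. How high does it stand?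

Energies are electronic, at B3LYP-D3(BJ)/def2-SVP; the barrier is counted from the minimum at the reactant end of the path; each number in a solvent rests on single points at the gas-phase geometries and is set against the gas phase; 0.5 kcal/mol or less counts as about the same. The calculation gives this step a barrier of 42.3 kcal/mol in the gas phase. In acetonitrile the conductor-like model lowers the barrier by 0.4 kcal/mol and SMD lowers it by 0.5 kcal/mol: both count as about the same as in the gas phase. In toluene the conductor-like model lowers the barrier by 0.2 kcal/mol and SMD lowers it by 0.1 kcal/mol: both count as about the same as in the gas phase. In the conductor-like model the barrier comes out about the same in acetonitrile and in toluene: 0.2 kcal/mol apart. By charge is meant the IAO charge. The labelled atoms are C3 of the aryl ring and C7, N2, O9, C8 and O4 of the five-membered ring as drawn: at them C3-N2 forms, C3-C7, N2-O9 and C8-O4 break, and C7-O4 and O9-C8 rise to double bonds. Signs aside, the labelled atoms bear 0.35 e more charge at the transition state than at the reactant end of the path. Take 100 steps computed alike whose labelled atoms bear over 0.10 e more charge, signs aside, at the transition state: acetonitrile in the conductor-like model lowers the barrier in 64 of them, leaves it about the same in 21 and raises it in 15; this step is among the 21 with about the same barrier; in SMD acetonitrile leaves this step's barrier about the same.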